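`C[C:1](CO)=[CH2:4].Fc1c(F)c(F)c([C:3](=[O:10])[O:2][OH:9])c(F)c1F>>C[C@:1]1(CO)[CH2:4][O:9]1.Fc1c(F)c(F)c([C:3]([OH:10])=[O:2])c(F)c1F`

`C[C:1](CO)=[CH2:4].CC(C)[C:3](=[O:10])[O:2][OH:9]>>C[C@:1]1(CO)[CH2:4][O:9]1.CC(C)[C:3]([OH:10])=[O:2]`

Read from left to right, both reactions drawn here are of one class: each is an epoxidation of an alkene by a peracid (the Prilezhaev reaction).

One change separates the two drawings: the group on C3, a pentafluorophenyl ring in the pentafluorophenyl member and an isopropyl group in the isopropyl member. Everything else is shared, and both members make and break the same bonds. The alkene partner is a small allylic alcohol: C1 carries a methyl group and a hydroxymethyl group and is double-bonded to the terminal methylene carbon C4. The peracid has C3 bonded to the carbonyl oxygen O10 and to O2, and O2 is bonded to O9, which carries H9.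

On the alkene side, C4-O9 forms and C1-O9 forms, and C4-C1 drops to a single bond. On the peracid side, O9-O2 breaks and O9-H9 breaks, while H9-O10 forms. C3-O10 drops to a single bond, and O2-C3 rises to a double bond.

The varied group is attached directly to C3. That atom makes and breaks no bond as drawn, but both of its bonds to oxygen change order. O2 and O10, its neighbours, each make or break a bond, and O9 lies one atom beyond O2. The group is not bonded to any of these oxygens.

The products are a three-membered ring of C1, C4 and O9, identical for both members, with the hydroxymethyl group untouched, and a carboxylic acid that keeps the varied group on C3.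

Gaps of 1.0 kcal/mol or less are left uncalled; the geometries come from B3LYP-D3(BJ)/def2-SVP for both levels; every barrier below is an electronic energy in the gas phase; the two barriers have the same kind of zero: the separated molecules.

At B3LYP-D3(BJ)/def2-SVP one finds a barrier of 3.8 kcal/mol for the pentafluorophenyl member and of 6.6 kcal/mol for the isopropyl member; between the two lies a gap of 2.8 kcal/mol, the pentafluorophenyl member being the lower.

At B3LYP-D3(BJ)/def2-TZVP the barrier is 6.1 kcal/mol for the pentafluorophenyl member and 9.7 kcal/mol for the isopropyl member; between the two lies a gap of 3.6 kcal/mol, the pentafluorophenyl member being the lower.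

Set against B3LYP-D3(BJ)/def2-SVP, B3LYP-D3(BJ)/def2-TZVP moves the pentafluorophenyl member's barrier by +2.3 kcal/mol and the isopropyl member's by +3.1 kcal/mol; the isopropyl member's barrier less the pentafluorophenyl member's makes a gap of +2.8 kcal/mol before the change and of +3.6 kcal/mol after, a move of 0.8 kcal/mol.

Across 551 counted pairs of 404 reactions in this class, the same change of level moves a barrier by 1.8 kcal/mol in the median and a pair's gap by 0.5 kcal/mol, sizes without sign; eight of ten gaps move by 1.0 kcal/mol or less; among the 390 pairs with a called gap at B3LYP-D3(BJ)/def2-SVP the order is the same at B3LYP-D3(BJ)/def2-TZVP for 355, the other way round for none and too close to call for 35; this pair is among those counted.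

Should a further pair of this class come up, take the gap at B3LYP-D3(BJ)/def2-SVP as the estimate of the gap at B3LYP-D3(BJ)/def2-TZVP, usually to within 1.0 kcal/mol; a barrier by itself moves by 1.8 kcal/mol in the median, at least twice as far as a gap (0.5 kcal/mol); these numbers leave aside how near either level comes to the truth.

For this pair the gap's move is 0.8 kcal/mol: within the 1.0 kcal/mol that covers eight cases of ten; the order of the two holds, with the pentafluorophenyl member the lower at B3LYP-D3(BJ)/def2-SVP as at B3LYP-D3(BJ)/def2-TZVP.

How often such an estimate holds was counted on some computed cases of the class; for further cases it may hold less often.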